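Which groups sit at the reacting atoms of `C[Si](C)(C)[C:7]([N-:2][N+:8]#[C:10]C)=[C:6](C)[CH3:5]>>C[Si](C)(C)/[C:7](=[N:2]/[N:8]=[CH:10]/C)[C:6](C)=[CH2:5]`? C5 is a methyl carbon on C6, which carries a further methyl group and is double-bonded to C7. C7 bears the trimethylsilyl group and N2. C10, at the far end of the nitrile imine, bears a methyl group and is triply bonded to N8.

The step drawn here, read from left to right, is a [1,6] shift of hydrogen from a methyl group, cis to the dipole on the far carbon of the vinyl group, to the nitrile carbon of an N-vinyl nitrile imine, giving an azine. This shift is one of two rival steps of this nitrile imine, and this calculation does not show it to beat the other, ring closure to a 4H-pyrazole.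

Which bonds to hydrogen change? H5 moves from C5 to C10: H5-C5 breaks and H5-C10 forms.

Where do the formal charges stand? N2 is negative and N8 positive in the reactant; the product carries neither charge.

What becomes of the bonds between the heavy atoms? C5-C6 rises to a double bond, with C5 now a methylene end. C7-N2 rises to a double bond, and C6-C7 drops to a single bond. N8-C10 is drawn triple in the reactant and double in the product, where C10 now bears the former H5 beside its methyl group.

Both barriers are electronic energies in the gas phase, counted from the reactant at its lowest located minimum, on geometries from B3LYP-D3(BJ)/def2-SVP. From B3LYP-D3(BJ)/def2-SVP to B3LYP-D3(BJ)/def2-TZVP this step's barrier goes from 21.2 kcal/mol to 21.8 kcal/mol: by +0.6 kcal/mol. In its class the 99 steps computed alike have a median move of +0.5 kcal/mol; eight of ten of those steps lie between +0.3 kcal/mol and +1.0 kcal/mol: this step lies inside that span. At +0.5 kcal/mol the class's median move adds little, so the allowance matters most; the class's median added to the barrier at B3LYP-D3(BJ)/def2-SVP estimates the barrier at B3LYP-D3(BJ)/def2-TZVP for a next step computed alike, 0.5 kcal/mol being the allowance: the sum lay that near in eight of ten or more of the steps counted. Taken as it is, this step's barrier at B3LYP-D3(BJ)/def2-SVP misses the one at B3LYP-D3(BJ)/def2-TZVP by 0.6 kcal/mol; the sum with the median is 21.7 kcal/mol, 0.1 kcal/mol the distance left: within the allowance. None of the 99 steps counted is this step.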